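`C=C[N:8]=[N+:2]=[N-:7].FC(F)(F)C[C:5]#[CH:6]`

Notes to self on this azide and alkyne pair. Starting with the azide, N8 carries the vinyl group, N2 is the middle nitrogen of the chain and N7 is the bare end. On the alkyne, C5 carries a methylene group that links it to the trifluoromethyl group, and C6 carries a hydrogen. The step as drawn: `C=C[N:8]=[N+:2]=[N-:7].FC(F)(F)C[C:5]#[CH:6]>>C=C[n:8]1[n:2][n:7][cH:6][c:5]1CC(F)(F)F`. The step drawn here, read from left to right, is a 1,3-dipolar cycloaddition of an azide to an alkyne.

Reading the right-hand side, N8 is joined to C5 and N7 is joined to C6, so N8-C5 and N7-C6 are the two new bonds. A five-membered ring closes through N8, N2, N7, C6 and C5. The vinyl group stays on N8, the methylene group stays on C5, and the two substituents end up on neighbouring ring atoms. C6 keeps its hydrogen.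

The saddle point and the minima on both sides were optimised at B3LYP-D3(BJ)/def2-SVP in gas phase, and each other level in these notes is a single point on those geometries. Open questions for this one saddle point: how high is the barrier at each level, how far does the number differ from level to level, and what does the dispersion term do to it? The level is B3LYP-D3(BJ)/def2-SVP in the gas phase, the energies are given in electronic energy and a barrier is counted from the separated molecules, unless something else is named.

Now the shifts away from the level of the geometry, taking the other levels one by one. With B3LYP-D3(BJ)/def2-SVP as the reference, PBE0-D3(BJ)/def2-TZVP//B3LYP-D3(BJ)/def2-SVP gives a barrier, counted from the separated molecules, that is 3.0 kcal/mol higher, in electronic energy in the gas phase. Same basis set, next level: with B3LYP-D3(BJ)/def2-SVP as the reference, ωB97M-V/def2-TZVP//B3LYP-D3(BJ)/def2-SVP gives a barrier, counted from the separated molecules, that is 6.3 kcal/mol higher, in electronic energy in the gas phase. The remaining level brings its own basis set: with B3LYP-D3(BJ)/def2-SVP as the reference, ωB97X-D/6-311+G(d,p)//B3LYP-D3(BJ)/def2-SVP gives a barrier, counted from the separated molecules, that is 5.9 kcal/mol higher, in electronic energy in the gas phase. One further shift sits inside the level of the geometry itself: at B3LYP-D3(BJ)/def2-SVP, in electronic energy, the D3(BJ) dispersion term lowers the barrier, counted from the separated molecules, by 5.2 kcal/mol.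

Now the barriers themselves, with the level of the geometry at the head of the list. Keeping the structures of the saddle point and of the minima on both sides as B3LYP-D3(BJ)/def2-SVP gave them, the barrier in electronic energy above the separated molecules in the gas phase is 13.9 kcal/mol at B3LYP-D3(BJ)/def2-SVP, 19.1 kcal/mol at B3LYP/def2-SVP, 16.9 kcal/mol at PBE0-D3(BJ)/def2-TZVP, 20.2 kcal/mol at ωB97M-V/def2-TZVP and 19.8 kcal/mol at ωB97X-D/6-311+G(d,p).

One question remains: what reaction energy does each level give for the product against the separate reactants? The calculation has a reaction energy of -72.3 kcal/mol between the separate, relaxed molecules of the two sides, in electronic energy at B3LYP-D3(BJ)/def2-SVP in the gas phase. Beside that entry stands a reaction energy of -66.2 kcal/mol between the separate, relaxed molecules of the two sides, in electronic energy at B3LYP/def2-SVP//B3LYP-D3(BJ)/def2-SVP in the gas phase. The third entry is a reaction energy of -74.7 kcal/mol between the separate, relaxed molecules of the two sides, in electronic energy at PBE0-D3(BJ)/def2-TZVP//B3LYP-D3(BJ)/def2-SVP in the gas phase. Then comes a reaction energy of -71.7 kcal/mol between the separate, relaxed molecules of the two sides, in electronic energy at ωB97M-V/def2-TZVP//B3LYP-D3(BJ)/def2-SVP in the gas phase. The list closes with a reaction energy of -72.6 kcal/mol between the separate, relaxed molecules of the two sides, in electronic energy at ωB97X-D/6-311+G(d,p)//B3LYP-D3(BJ)/def2-SVP in the gas phase.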